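Student: What do these two molecules become, and which bonds are new on the product side?

Tutor: Start with what sits at the reacting atoms in `C[C:9]#[N+:3][S-:5].CC[C:1](C1CC1)=[O:7]>>CC[C@@:1]1(C2CC2)[S:5][N:3]=[C:9](C)[O:7]1`. A methyl group stands on C9, and an ethyl group and a cyclopropyl group stand on C1. The step drawn here, read from left to right, is a 1,3-dipolar cycloaddition of a nitrile sulfide to a carbonyl group. Now take each side in turn. The nitrile sulfide on the left is drawn with a triple bond between C9 and N3, a formal positive charge on N3 and a formal negative charge on S5. Its partner is a ketone, with a double bond between C1 and O7 and no formal charge. On the right stands one neutral molecule, `CC[C@:1]1(C2CC2)[O:7][C:9](C)=[N:3][S:5]1`, whose five-membered ring is made up of C1, S5, N3, C9 and O7. Two bonds are new there. C9-O7 forms between the carbon of the nitrile sulfide and the carbonyl oxygen, and S5-C1 forms between the sulfur and the carbonyl carbon. No bond is gone on the product side. C9-N3 is drawn as a double bond on the right, where the left has a triple bond, and O7-C1 drops to a single bond. The formal charges on N3 and S5 are absent from the product as drawn. C1 is a stereocentre in the product, bearing four different groups, and the drawing gives it one configuration.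

The level is B3LYP-D3(BJ)/def2-SVP in the gas phase, for geometries and harmonic frequencies too; the class is one in which two molecules become one; for both reaction energies the reactant side's energy is taken off the product side's: a difference between the separate, relaxed molecules of the two sides. This step's reaction energy: -29.2 kcal/mol in electronic energy, -25.8 kcal/mol with zero-point energy; the correction is +3.4 kcal/mol. Every vibration keeps some energy even at absolute zero, its zero-point energy; one molecule made from two has more vibrations than the two had together. Whatever the class, over 22,029 computed steps in which two molecules become one, the largest with 28 non-hydrogen atoms, the corrections have their median at +4.5 kcal/mol; +3.4 kcal/mol to +5.6 kcal/mol holds four in five; where no class is known, add 4.5 kcal/mol to the electronic reaction energy and keep a margin of 1.1 kcal/mol. That margin comes from the classes counted, most of them cycloadditions, and holds less often outside them. For the 63 steps counted in this class alone the correction has a median of +3.7 kcal/mol and spans +3.1 kcal/mol to +4.6 kcal/mol in four cases of five; this step's own correction lies inside that range. The reaction energy with zero-point energy of a further step of this class is estimated by its electronic reaction energy plus 3.7 kcal/mol, the margin being 0.9 kcal/mol (how far that range reaches from its median); a margin here is on the correction alone, not on the reaction energy's own accuracy. On this step, by the count of molecules alone, -29.2 kcal/mol plus 4.5 kcal/mol gives -24.7 kcal/mol, 1.1 kcal/mol from the computed -25.8 kcal/mol: inside the count's margin of 1.1 kcal/mol. With the class known, -29.2 kcal/mol plus 3.7 kcal/mol comes to -25.5 kcal/mol, which leaves 0.3 kcal/mol to the computed -25.8 kcal/mol, inside the class's margin of 0.9 kcal/mol; on this step the class's rule is the closer of the two.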